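A: In `CO[C@H:6]1[C:9](=O)[CH:7]=[C:4]1Oc1ccccc1>>CO/[CH:6]=[C:4](\Oc1ccccc1)[CH:7]=[C:9]=O` the one bond that has to break is C9-C6, and no new bond has to be made.

B: Then everything else in the step is a change of bond order?

A: Yes. C4-C6 rises to a double bond, C7-C4 drops to a single bond, and C9-C7 rises to a double bond.

B: Where do those atoms sit in the starting material?

A: The ring of `CO[C@H:6]1[C:9](=O)[CH:7]=[C:4]1Oc1ccccc1` has four members, and they run C6, C9, C7, C4 and back to C6. C9 is the carbonyl carbon. C7 bears one hydrogen and is doubly bonded to C4, which bears the phenoxy group. C6 bears the methoxy group and one hydrogen.

B: So the bond that breaks joins the carbonyl carbon to the carbon with the methoxy group.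

A: Exactly, and it is a ring bond, so breaking it leaves an open chain of four carbons, running C6, C4, C7, C9.

B: What do the two ends of that chain look like?

A: In `CO/[CH:6]=[C:4](/[CH:7]=[C:9]=O)Oc1ccccc1` C6 is the end that carries the methoxy group, doubly bonded to C4. At the other end C9 keeps its oxygen and has double bonds on both sides, which makes that end a ketene.

B: Does any group change its place?

A: The methoxy group stays on C6 and the phenoxy group stays on C4. The phenyl ring has no bond on the list of changes.

B: And the stereocentre at C6?

A: It is drawn with a defined configuration in the reactant, and it is gone in the product, where C6 is doubly bonded. The product is drawn with the methoxy and phenoxy groups cis across C4-C6.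

B: How high is the pass between these two structures?

A: Energies are electronic, at B3LYP-D3(BJ)/def2-SVP; the barrier is counted from the minimum at the reactant end of the path; each number in a solvent rests on single points at the gas-phase geometries and is set against the gas phase; 0.5 kcal/mol or less counts as about the same. The calculation gives the ring opening a barrier of 20.3 kcal/mol in the gas phase.

B: In acetonitrile the conductor-like model raises the barrier by 1.6 kcal/mol and SMD raises it by 2.0 kcal/mol.

A: In toluene the conductor-like model raises the barrier by 0.9 kcal/mol and SMD raises it by 1.5 kcal/mol.

B: Of the two solvents in the conductor-like model, acetonitrile gives the higher barrier, by 0.7 kcal/mol.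

A: The charges are IAO charges. The labelled atoms are the ring carbons C4, C6, C7 and C9 as drawn: C9-C6 breaks, C4-C6 and C9-C7 rise to double bonds, and C7-C4 drops to a single bond.

B: At the transition state the labelled atoms bear about as much charge, signs aside, as at the reactant end of the path.

A: Take 100 steps computed alike whose labelled atoms bear about as much charge, signs aside, at the transition state: acetonitrile in the conductor-like model lowers the barrier in 51 of them, leaves it about the same in 33 and raises it in 16; this step is among the 16 with the higher barrier; in SMD acetonitrile raises this step's barrier.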